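Which bonds have to be made and which broken on the way from the left side to the right side of `C[C@:9]1(c2ncco2)[CH:5]=[CH:1][O:3]1>>C/[C:9](c1ncco1)=[CH:5]/[CH:1]=[O:3]`?

The step drawn here, read from left to right, is a four-electron ring opening of a 2H-oxete.

One bond breaks outright, O3-C9, and no two atoms that stand apart on the left become bonded on the right. The remaining work is a change of drawn bond order between atoms that stay joined. O3-C1 rises to a double bond. C5-C9 rises to a double bond. C1-C5 drops to a single bond.

Now take each molecule in turn. The reactant is a four-membered ring of one oxygen and three carbons, and that ring holds one carbon-carbon double bond. O3 is the ring oxygen, joined by single bonds to C1 and to C9. C1 and C5 are the two alkene carbons, each carrying one hydrogen. C9 is a stereocentre as drawn: it carries a methyl group and an oxazole ring, attached through the oxazole carbon that lies between that ring's nitrogen and its oxygen.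

The product is an open chain, an unsaturated aldehyde. C1 is the aldehyde carbon, still carrying its hydrogen, and O3 is now the carbonyl oxygen, bonded to one carbon alone. C9 is an alkene carbon and a stereocentre no longer. Across the new C5-C9 double bond, as drawn, C1 stands trans to the methyl group and cis to the oxazole ring.

Both reaction energies are differences between the reactant and the product, each at its lowest located minimum, product side less reactant side; throughout this class one molecule becomes another; a single level serves throughout, B3LYP-D3(BJ)/def2-SVP in the gas phase, for geometries and harmonic frequencies too; each species counts as an ideal gas at 1 atm, 298.15 K. This step's reaction energy is -31.4 kcal/mol in electronic energy and -32.4 kcal/mol in free energy: a correction of -1.0 kcal/mol. By itself the entropy term is -1.2 kcal/mol: no molecule is gained or lost, so little free motion is traded for vibration or back; beside the entropy term stands +0.2 kcal/mol of zero-point energy and thermal enthalpy. Taking every class together, over 14,077 computed steps in which one molecule becomes another, none larger than 26 non-hydrogen atoms, the middle one of the corrections is 0.0 kcal/mol; four in five stay between -1.7 kcal/mol and +2.8 kcal/mol; so a step of no known class is estimated by its electronic reaction energy unchanged, with 2.8 kcal/mol as the margin. In this one class 319 steps are counted: median correction -1.3 kcal/mol, four fifths of them between -2.0 kcal/mol and -0.7 kcal/mol; this step's own correction lies inside that range. Knowing the class sharpens the estimate: take 1.3 kcal/mol off the electronic reaction energy of a further step to reach the one in free energy, margin 0.7 kcal/mol, as far as that range reaches from the median; neither margin says how accurate a reaction energy is at this level: each measures the spread of the correction. This step by the coarser rule: -31.4 kcal/mol unchanged, against -32.4 kcal/mol from the calculation, a gap of 1.0 kcal/mol, inside that rule's margin of 2.8 kcal/mol. By the class's rule the estimate is -31.4 kcal/mol less 1.3 kcal/mol, or -32.7 kcal/mol: a gap of 0.3 kcal/mol to the computed -32.4 kcal/mol, inside that rule's margin of 0.7 kcal/mol; the nearer estimate is the class's.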